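`C[c:7]1[n:5][n:2][n:3](-c2ccc(C#N)cc2)[n:9]1`

The question is how high the barrier of this step stands at each level of theory applied on the same geometries, and how far each barrier lies from the one at the level of the optimisation. The reactant holds a five-membered ring of one carbon and four nitrogens. A methyl group sits on C7, and N3 bears a phenyl ring with a cyano group para to N3. Within the ring, C7 is bonded to N5 and N9, and N3 to N2 and N9, so N9 stands between the two substituted atoms, and N5 and N2 are neighbours that carry no group. The reaction as drawn is `C[c:7]1[n:5][n:2][n:3](-c2ccc(C#N)cc2)[n:9]1>>C[C:7]#[N+:9][N-:3]c1ccc(C#N)cc1.[N:5]#[N:2]`. As drawn, from left to right, this step is a loss of dinitrogen from a 2,5-disubstituted tetrazole to a nitrile imine. The drawn structures show what has to change: C7-N5 breaks and N3-N2 breaks, N5 and N2 leave as dinitrogen, and C7, N9 and N3 stay in a chain with the methyl group on one end and the aryl group on the other.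

The saddle point and the minima on both sides were optimised at B3LYP-D3(BJ)/def2-SVP in the gas phase. Every other level is a single point on those structures. What barrier does each level give? What reaction energy? And how far does each barrier lie from the value at the level of the optimisation?

Barriers are counted from the minimum at the reactant end of the path; unless something else is named they are given in electronic energy, in the gas phase, at B3LYP-D3(BJ)/def2-SVP. For the reference, the calculation gives a 36.8 kcal/mol barrier in electronic energy above the minimum at the reactant end of the path at B3LYP-D3(BJ)/def2-SVP in the gas phase. The first single point yields a 36.7 kcal/mol barrier in electronic energy above the minimum at the reactant end of the path at B3LYP/def2-SVP//B3LYP-D3(BJ)/def2-SVP in the gas phase. Next comes a 45.1 kcal/mol barrier in electronic energy above the minimum at the reactant end of the path at PBE0-D3(BJ)/def2-SVP//B3LYP-D3(BJ)/def2-SVP in the gas phase. The same functional on a second basis set brings a 42.9 kcal/mol barrier in electronic energy above the minimum at the reactant end of the path at PBE0-D3(BJ)/def2-TZVP//B3LYP-D3(BJ)/def2-SVP in the gas phase. With a third functional comes a 47.4 kcal/mol barrier in electronic energy above the minimum at the reactant end of the path at ωB97X-D/def2-SVP//B3LYP-D3(BJ)/def2-SVP in the gas phase. The remaining level brings a 42.5 kcal/mol barrier in electronic energy above the minimum at the reactant end of the path at M06-2X/6-311+G(d,p)//B3LYP-D3(BJ)/def2-SVP in the gas phase.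

Now the reaction energies, in the same order of levels. The level of the optimisation has a reaction energy in electronic energy between the minima at the two ends of the path at B3LYP-D3(BJ)/def2-SVP in the gas phase that comes to 15.4 kcal/mol. The first single point yields a reaction energy in electronic energy between the minima at the two ends of the path at B3LYP/def2-SVP//B3LYP-D3(BJ)/def2-SVP in the gas phase that comes to 14.7 kcal/mol. Next comes a reaction energy in electronic energy between the minima at the two ends of the path at PBE0-D3(BJ)/def2-SVP//B3LYP-D3(BJ)/def2-SVP in the gas phase that comes to 25.1 kcal/mol. The second basis set brings a reaction energy in electronic energy between the minima at the two ends of the path at PBE0-D3(BJ)/def2-TZVP//B3LYP-D3(BJ)/def2-SVP in the gas phase that comes to 21.6 kcal/mol. With the third functional comes a reaction energy in electronic energy between the minima at the two ends of the path at ωB97X-D/def2-SVP//B3LYP-D3(BJ)/def2-SVP in the gas phase that comes to 22.5 kcal/mol. The remaining level brings a reaction energy in electronic energy between the minima at the two ends of the path at M06-2X/6-311+G(d,p)//B3LYP-D3(BJ)/def2-SVP in the gas phase that comes to 13.5 kcal/mol.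

How far, then, do the barriers lie from the level of the optimisation? Taking the dispersion term on its own, at B3LYP-D3(BJ)/def2-SVP, in electronic energy, the D3(BJ) dispersion term moves the barrier, counted from the minimum at the reactant end of the path, by 0.1 kcal/mol, which counts as about the same. For the next level, going from B3LYP-D3(BJ)/def2-SVP to PBE0-D3(BJ)/def2-SVP//B3LYP-D3(BJ)/def2-SVP, in electronic energy in the gas phase, raises the barrier, counted from the minimum at the reactant end of the path, by 8.3 kcal/mol. On the second basis set, going from B3LYP-D3(BJ)/def2-SVP to PBE0-D3(BJ)/def2-TZVP//B3LYP-D3(BJ)/def2-SVP, in electronic energy in the gas phase, raises the barrier, counted from the minimum at the reactant end of the path, by 6.1 kcal/mol. With the third functional, going from B3LYP-D3(BJ)/def2-SVP to ωB97X-D/def2-SVP//B3LYP-D3(BJ)/def2-SVP, in electronic energy in the gas phase, raises the barrier, counted from the minimum at the reactant end of the path, by 10.6 kcal/mol. For the remaining level, going from B3LYP-D3(BJ)/def2-SVP to M06-2X/6-311+G(d,p)//B3LYP-D3(BJ)/def2-SVP, in electronic energy in the gas phase, raises the barrier, counted from the minimum at the reactant end of the path, by 5.7 kcal/mol.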